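The bonds to be made and broken can be read from the reaction as drawn, `[CH:7]#[N+:5][CH2-:8].CC(=O)[C:1](C)=[CH2:3]>>CC(=O)[C@:1]1(C)[CH2:8][N:5]=[CH:7][CH2:3]1`: C7-C3 forms, C8-C1 forms, and no bond between two atoms is lost outright.

The step drawn here, read from left to right, is a 1,3-dipolar cycloaddition of a nitrile ylide to an alkene.

The nitrile ylide `[CH:7]#[N+:5][CH2-:8]` is a chain of three heavy atoms, C7, N5 and C8. C7 carries one hydrogen and is joined to N5 by a triple bond. N5 bears a positive formal charge. C8 is a methylene end with a negative formal charge, and N5-C8 is drawn as a single bond. No carbon substituent stands on this partner: hydrogens are all that C7 and C8 carry.

The alkene `[CH2:3]=[C:1](C)C(C)=O` is a ketone with its carbon-carbon double bond, C3-C1, attached directly to the carbonyl carbon. Its two alkene carbons are unlike. C3 is a bare methylene end, with two hydrogens and no other group. C1 has no hydrogen and bears a methyl group and an acetyl group, whose carbonyl carbon is directly bonded to C1.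

The pairing of the ends is fixed by the drawing. C7, the carbon with one hydrogen, is joined to C3, the methylene end of the alkene. C8, the methylene end of the ylide, is joined to C1, the carbon with the two groups. C3-C1 drops to a single bond. N5-C8 stands as a single bond on both sides of the drawing. The triple bond between C7 and N5 of the reactant appears in the product as a double bond between the same two atoms, and the formal charges on N5 and C8 are gone.

The product `CC(=O)[C@@:1]1(C)[CH2:3][CH:7]=[N:5][CH2:8]1` holds a five-membered ring of four carbons and one nitrogen, with a carbon-nitrogen double bond in it. Going round this ring from C1, the atoms run C8, N5, C7, C3 and back to C1. C7 keeps its hydrogen, and C3 and C8 keep two hydrogens each. C1 now carries four different attachments: the methyl group, the acetyl group, C8 and C3. It is drawn as a stereocentre.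

Counted from the complex of the two partners, the energies are electronic, at B3LYP-D3(BJ)/def2-SVP in the gas phase; how far a bond has come is measured by the share made of its change in Wiberg bond order from end to end of the path.

The barrier comes to 5.8 kcal/mol, the reaction energy to -60.4 kcal/mol.

At the saddle point C7-C3 measures 2.31 Å (bond order 0.29) and C8-C1 measures 2.64 Å (bond order 0.16).

On the mean the two forming bonds have come 22% of their way at the saddle point; the 166 steps of its class computed alike show a median of 23%, eight of ten between 17% and 27%: this step lies inside that span.

Cut in two at their median reaction energy, -61.9 kcal/mol, these steps part so: the more downhill half has its saddle points at a median of 22%, the other half at 24%: in this class the bonds have come less far at the saddle points of the more downhill steps; this step is of the less downhill half.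

Three classes computed alike, in the order of their median reaction energies, each with that median and with the median of how far the bonds have come at its saddle points: this step's class, 166 steps: -61.9 kcal/mol, 23%; a transfer of two hydrogens from an amine borane to an imine, 36 steps: -19.1 kcal/mol, 38%; a 1,5-shift of an acyl group between the two oxygens of an enol ester of a 1,3-dicarbonyl compound, 73 steps: +0.3 kcal/mol, 50%.

Eight of ten or more of the steps of this step's class keep within 6 points of its median; allow for as much on a next step of the class; less far the more downhill that next step is. For steps of this kind the more reliable ωB97M-V/def2-TZVP puts the reaction energy about 8 kcal/mol lower than B3LYP-D3(BJ)/def2-SVP does, which would make it about -68 kcal/mol for this step. At ωB97M-V/def2-TZVP the median reaction energy for this step's class would be about -70 kcal/mol in place of -61.9 kcal/mol.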